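`O=c1o[cH:3][cH:4][cH:6][cH:5]1.O=[N+]([O-])/[CH:7]=[CH:9]/C1CC1`

Notes to self on this step. Read the structures first. In the lactone ring, C3 is bonded to the ring oxygen and C5 to the carbonyl carbon, with C4 and C6 between them. On the alkene, C7 bears the nitro group and C9 bears the cyclopropyl group. The step as drawn: `O=c1o[cH:3][cH:4][cH:6][cH:5]1.O=[N+]([O-])/[CH:7]=[CH:9]/C1CC1>>O=C1O[C@@H:3]2[CH:4]=[CH:6][C@H:5]1[C@@H:7]([N+](=O)[O-])[C@@H:9]2C1CC1`. As drawn, from left to right, this step is a Diels-Alder reaction of a 2-pyrone with an alkene. Two bonds form, C5-C7 and C3-C9. C7-C9 drops to a single bond, C5-C6 and C4-C3 each drop to a single bond, and C6-C4 rises to a double bond.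

From the structures alone, one would expect two pi bonds traded for two sigma bonds to pay off in energy. The forecaster reasoned that the delocalization of the ring would be lost, and that this should trim the gain. It also expected the bridged bicyclic product to trim it further. For the climb, the forecaster argued that the nitro group on C7 should make C9 the electron-poor end of the alkene, and, mistakenly, that the ring oxygen should push density into C3, when in fact that oxygen makes C5 the electron-rich end of the diene. The forecaster judged that this supposed polar match should lower the barrier, and that the cyclopropyl group should matter little.

Now the height of the saddle point. Energies are given in electronic energy at ωB97M-V/def2-TZVP//B3LYP-D3(BJ)/def2-SVP in the gas phase, unless something else is named, and a barrier is counted from the separated molecules. The calculation gives this step a barrier in electronic energy above the separated molecules at ωB97M-V/def2-TZVP//B3LYP-D3(BJ)/def2-SVP in the gas phase that comes to 19.1 kcal/mol. The blind forecast of 19.0 kcal/mol for the barrier in electronic energy above the separated molecules at ωB97M-V/def2-TZVP//B3LYP-D3(BJ)/def2-SVP in the gas phase lies 0.1 kcal/mol under the calculated value and counts as a hit.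

That number is bare electronic energy; the other kinds come one at a time. Zero-point motion brings a barrier in electronic energy with zero-point energy above the separated molecules at ωB97M-V/def2-TZVP//B3LYP-D3(BJ)/def2-SVP in the gas phase that comes to 20.5 kcal/mol. Enthalpy gives a barrier in enthalpy above the separated molecules at ωB97M-V/def2-TZVP//B3LYP-D3(BJ)/def2-SVP in the gas phase that comes to 19.8 kcal/mol. The free energy of activation is the free energy of the saddle point minus that of the separated molecules, the quantity a rate constant depends on. The harmonic treatment gives a barrier in free energy (harmonic, 1 atm) above the separated molecules at ωB97M-V/def2-TZVP//B3LYP-D3(BJ)/def2-SVP in the gas phase that comes to 34.6 kcal/mol. The low modes after Grimme give a barrier in free energy (low modes after Grimme, 1 atm) above the separated molecules at ωB97M-V/def2-TZVP//B3LYP-D3(BJ)/def2-SVP in the gas phase that comes to 34.9 kcal/mol. For the harmonic case, the change of standard state brings a barrier in free energy (harmonic, 1 M) above the separated molecules at ωB97M-V/def2-TZVP//B3LYP-D3(BJ)/def2-SVP in the gas phase that comes to 32.7 kcal/mol. With the low-mode treatment and that standard state in place, the calculation stands at a barrier in free energy (low modes after Grimme, 1 M) above the separated molecules at ωB97M-V/def2-TZVP//B3LYP-D3(BJ)/def2-SVP in the gas phase that comes to 33.0 kcal/mol.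

Next the level of theory, with the geometries untouched. With the saddle point and the minima on both sides kept as optimised at B3LYP-D3(BJ)/def2-SVP, the barrier in electronic energy above the separated molecules in the gas phase comes to 15.0 kcal/mol at B3LYP-D3(BJ)/def2-SVP, 19.4 kcal/mol at M06-2X/def2-TZVP, 11.7 kcal/mol at PBE0-D3(BJ)/def2-SVP and 19.1 kcal/mol at ωB97M-V/def2-TZVP. Two shifts belong beside that, each against the geometry's own level. Set against B3LYP-D3(BJ)/def2-SVP, M06-2X/def2-TZVP//B3LYP-D3(BJ)/def2-SVP raises the barrier, counted from the separated molecules, by 4.4 kcal/mol, both in electronic energy in the gas phase. Set against B3LYP-D3(BJ)/def2-SVP, PBE0-D3(BJ)/def2-SVP//B3LYP-D3(BJ)/def2-SVP lowers the barrier, counted from the separated molecules, by 3.3 kcal/mol, both in electronic energy in the gas phase.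

Four more shifts close this part. Going from the gas phase to a conductor-like polarizable continuum model of acetonitrile at B3LYP-D3(BJ)/def2-SVP, in electronic energy, raises the barrier, counted from the separated molecules, by 2.2 kcal/mol, and going from the gas phase to the SMD (solvation model based on density) continuum model of acetonitrile at B3LYP-D3(BJ)/def2-SVP, in electronic energy, raises the barrier, counted from the separated molecules, by 1.9 kcal/mol. Going from the gas phase to a conductor-like polarizable continuum model of toluene at B3LYP-D3(BJ)/def2-SVP, in electronic energy, raises the barrier, counted from the separated molecules, by 1.1 kcal/mol, and going from the gas phase to the SMD (solvation model based on density) continuum model of toluene at B3LYP-D3(BJ)/def2-SVP, in electronic energy, raises the barrier, counted from the separated molecules, by 1.8 kcal/mol.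

Last question: where does the step lead? The path ends with a reaction energy in electronic energy between the minima at the two ends of the path at ωB97M-V/def2-TZVP//B3LYP-D3(BJ)/def2-SVP in the gas phase that comes to -21.0 kcal/mol. The same path also carries a reaction energy in electronic energy between the minima at the two ends of the path at B3LYP-D3(BJ)/def2-SVP in the gas phase that comes to -13.0 kcal/mol. The two sides also have a reaction energy in electronic energy between the separate, relaxed molecules of the two sides at ωB97M-V/def2-TZVP//B3LYP-D3(BJ)/def2-SVP in the gas phase that comes to -29.5 kcal/mol. The blind forecast of -22.0 kcal/mol for the reaction energy in electronic energy between the separate, relaxed molecules of the two sides at ωB97M-V/def2-TZVP//B3LYP-D3(BJ)/def2-SVP in the gas phase lies 7.5 kcal/mol over the calculated value.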